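Begin at the reactant end of the path and take nothing on trust. Two molecules stand there: `Clc1ccc([NH2+:8][BH3-:5])cc1` and `C1C[C:1](=[O:3])C1`. The step as drawn is `Clc1ccc([NH2+:8][BH3-:5])cc1.C1C[C:1](=[O:3])C1>>Clc1ccc([NH:8][BH2:5])cc1.C1C[CH:1]([OH:3])C1`. The step drawn here, read from left to right, is a transfer of two hydrogens from an amine borane to a carbonyl group.

Start with the first molecule. N8 carries a formal positive charge and B5 a formal negative one. N8 is bonded to a benzene ring with a chlorine in the para position, to B5, to H8 and to one unnamed hydrogen. B5 holds H5 and two unnamed hydrogens. In the second molecule C1 is the carbonyl carbon of a four-membered ring, doubly bonded to O3.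

Now compare the two sides. On the right the former H8 stands on O3 and the former H5 on C1. H8-O3 and H5-C1 form; H8-N8 and B5-H5 break. C1-O3 drops to a single bond. Each of the two hydrogens leaves one atom for another, and the drawing leaves open at what cost.

The calculation has to speak on that, on its own terms. Unless the sentence names something else, read every energy as electronic energy at B3LYP-D3(BJ)/def2-SVP in the gas phase and every barrier as measured from the complex of the two partners. Throughout, by bond order is meant the Wiberg bond order in the IAO basis.

Where does the transition state lie? The transition state lies at 32% of the stretch of the path in which the bonds change. And how far have the four drawn bonds changed at that place? At the transition state the four forming and breaking bonds stand, on average, at 37% of their change in bond order; under 40% counts as early and over 60% as late, so it is early; the per cent of the stretch measures something else, the place on the way.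

What does the saddle point cost? The climb comes out as a 14.3 kcal/mol barrier above the complex of the two partners, in electronic energy at B3LYP-D3(BJ)/def2-SVP in the gas phase. Beside it stands an 18.3 kcal/mol barrier above the complex of the two partners, in electronic energy at ωB97M-V/def2-TZVP//B3LYP-D3(BJ)/def2-SVP in the gas phase.

Of the two breaking bonds, which has come further at the transition state? B5-H5 is further along than H8-N8 at the transition state. And for H5: do B5-H5 and H5-C1 stand level at the transition state? At the transition state, B5-H5 and H5-C1 are about equally far along. And for H8, do H8-O3 and H8-N8 stand level there? At the transition state, H8-O3 and H8-N8 are about equally far along.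

Do H8-N8 and H8-O3 change together or one after the other along the whole path? Along the path H8-O3 and H8-N8 change together. The path has a single stage. How far along the stretch does H5 change hands? B5-H5 has made half of its change by 33% of the stretch of the path in which the bonds change, and H5-C1 has made half of its change by 34% of that stretch.

Look now at H8 and H5 further along. How do H8-O3 and H5-C1 stand at the next point? Once 49% of the stretch of the path in which the bonds change lies behind, the electronic energy at B3LYP-D3(BJ)/def2-SVP in the gas phase has come to 2.1 kcal/mol above the complex of the two partners; H8-O3 measures 0.99 Å (bond order 0.72), H5-C1 measures 1.13 Å (0.75), H8-N8 measures 1.63 Å (0.15), B5-H5 measures 1.58 Å (0.18). What is left of H8-N8 and B5-H5 still further on? Once 96% of that stretch lies behind, the energy has come to -6.5 kcal/mol; H8-O3 measures 0.97 Å (bond order 0.82), H5-C1 measures 1.11 Å (0.88), H8-N8 measures 2.07 Å (0.05), B5-H5 measures 1.94 Å (0.06). At 96% of that stretch the path is not yet at its end: the energy there lies 5.9 kcal/mol above the minimum at the product end of the path. The calculation gives a reaction energy of -12.4 kcal/mol between the minima at the two ends of the path, in electronic energy at B3LYP-D3(BJ)/def2-SVP in the gas phase.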